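Notes to self on `[H]/[O+:4]=[C:7](N)/[C-:9]=[O+:5]\[CH-:6]C>>C[CH:6]([O:5][C:9]#[C:7]N)[OH:4]`, starting from what is drawn. The reactant `[H]/[O+:4]=[C:7](N)/[C-:9]=[O+:5]\[CH-:6]C` is an open chain. C7 carries an amino group and the protonated oxygen O4, drawn with a double bond to C7 and a positive formal charge. C7 is joined to C9, which is drawn with a negative charge. C9 is joined to O5, again drawn positive. O5 is joined to C6, a carbon with one hydrogen, a methyl group and a negative formal charge. The formal charges cancel, so the molecule is neutral.

The product `C[CH:6]([OH:4])[O:5][C:9]#[C:7]N` keeps the chain from C6 through O5 and C9 to C7. O4 now sits on C6 as a hydroxyl group, and C7 keeps only the amino group and C9. Read as bonds: C6-O4 forms and O4-C7 breaks. The bond C9-C7 is drawn single in the reactant and triple in the product, and C9-O5 goes from double to single. C6 ends up holding two oxygens, a methyl group and a hydrogen. O4 travels from one end of the chain to the other, and the reacting atoms O4, C7, C9, O5 and C6 close a ring of five atoms at the transition state.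

Questions to carry along. How far apart are C6 and O4 where the bond changes start, and what does the energy stand at there? Where on the path does the transition state lie? At which points do the two bonds to O4 reach the midpoint of their changes? How high is the barrier?

Conventions, stated once: bond orders are Wiberg bond orders in the IAO basis, and energies are given in electronic energy at B3LYP-D3(BJ)/def2-SVP in the gas phase, unless something else is named, and a barrier is counted from the minimum at the reactant end of the path.

Start at the reactant end and look at O4, its distance to C6 and its bond to C7. In the calculation, 1% into the stretch of the path in which the bonds change, the electronic energy at B3LYP-D3(BJ)/def2-SVP in the gas phase stands at 7.3 kcal/mol above the minimum at the reactant end of the path; C6-O4 is 2.32 Å long (bond order 0.10), O4-C7 is 1.40 Å long (0.97).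

Next, the shape of the route and the location of the top. Computed, the path has a single stage, and the transition state lies at 44% of the stretch of the path in which the bonds change. On the position of the saddle point, judged by how far the bond changes have come, the transition state is early.

Now the two bonds at O4, each with its own midpoint. Along the computed path, C6-O4 reaches half of its change at 48% of the stretch of the path in which the bonds change. For the other one, O4-C7 reaches half of its change at 64% of that stretch.

Past the top, look again at the same two distances around O4. There, 75% into the stretch of the path in which the bonds change, the electronic energy at B3LYP-D3(BJ)/def2-SVP in the gas phase stands at 0.9 kcal/mol above the minimum at the reactant end of the path; C6-O4 is 1.46 Å long (bond order 0.89), O4-C7 is 1.83 Å long (0.33).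

That leaves the height. The path's own top corresponds to a barrier of 14.4 kcal/mol in electronic energy above the minimum at the reactant end of the path at B3LYP-D3(BJ)/def2-SVP in the gas phase. A single-point energy on the same geometries yields a barrier of 7.0 kcal/mol in electronic energy above the minimum at the reactant end of the path at ωB97M-V/def2-TZVP//B3LYP-D3(BJ)/def2-SVP in the gas phase.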